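Start with the groups on and next to the reacting atoms in the reaction as drawn: `O=c1o[cH:3][cH:4][cH:1][cH:5]1.COC(=O)[C:7](OC(C)=O)=[CH2:6]>>COC(=O)[C@@:7]1(OC(C)=O)[C@@H:3]2OC(=O)[C@@H:5]([CH:1]=[CH:4]2)[CH2:6]1`. The step drawn here, read from left to right, is a Diels-Alder reaction of a 2-pyrone with an alkene. The pyrone is a six-membered ring of five carbons and one oxygen, a cyclic ester whose carbonyl carbon is joined to the ring oxygen. The four remaining ring carbons each carry one hydrogen and run in the order C3, C4, C1, C5. C3 is bonded to the ring oxygen and C5 to the carbonyl carbon, so the ester link closes the ring between the two ends of this chain. Written with localised bonds, the chain is a diene: C4-C3 and C5-C1 are its double bonds, and C1-C4 is the single bond between them. The alkene has two different ends, joined by the double bond C6-C7. C6 is a bare methylene end with two hydrogens. C7 carries no hydrogen; it bears a methyl ester group and an acetoxy group, the latter bound through its oxygen. Two bonds form. C5-C6 joins the diene end that bears the carbonyl carbon to the methylene end of the alkene, and C3-C7 joins the diene end that bears the ring oxygen to the alkene carbon with the two groups. C4-C3 drops to a single bond, C5-C1 drops to a single bond and C6-C7 drops to a single bond, while C1-C4 rises to a double bond. The product holds a new ring of six carbons, spanned by the oxygen and carbonyl carbon of the lactone. In it, C7 bears the methyl ester group, the acetoxy group, C3 and C6, and C6 is a methylene link to C5.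

In this class two molecules meet at the saddle point; level, geometries and harmonic frequencies: B3LYP-D3(BJ)/def2-SVP; ideal gases, 298.15 K, 1 atm each; barriers count from the separated molecules. The Gibbs free energy of activation is the electronic barrier plus the changes in zero-point energy and thermal enthalpy, plus the entropy term, which is minus the temperature times the change in entropy. 13.7 kcal/mol in electronic energy, 28.2 kcal/mol in free energy: a correction of +14.5 kcal/mol. Two molecules become one unit at the saddle point, so free motion turns into vibration: the entropy term alone comes to +13.9 kcal/mol. Over 34 counted reactions of the class: a median of +15.5 kcal/mol, +14.8 kcal/mol to +16.1 kcal/mol for four in five; here it lies under that range. For a further reaction of the class: its electronic barrier plus 15.5 kcal/mol, margin 0.7 kcal/mol: enough in at least four of five counted reactions. Here: 29.2 kcal/mol by the sum, 28.2 kcal/mol by the calculation: 1.0 kcal/mol apart, outside the margin.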